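`COC(=O)[C:7]1=[C:1](C(F)F)[O:2][C:3](=[O:5])[C:8]1=[O:9]`

The ring carbon C1 bears a difluoromethyl group and its neighbour C7 a methyl ester group in `COC(=O)[C:7]1=[C:1](C(F)F)[O:2][C:3](=[O:5])[C:8]1=[O:9]>>COC(=O)[C:7]([C:1](C(F)F)=[O:2])=[C:8]=[O:9].[C-:3]#[O+:5]`. As drawn, from left to right, this step is a loss of carbon monoxide from a furan-2,3-dione to an alpha-oxoketene. The reactant is a single five-membered ring of four carbons and one oxygen. Within it, O2 links C1 to the carbonyl carbon C3, which carries O5; C3 is joined to C8, a second carbonyl carbon, which carries O9; C8 is bonded to C7, and C7 is drawn double to C1. One product is an open chain in which C7 is bonded to both C1 and C8; C1 carries O2 as a ketone oxygen and C8 carries O9 as the ketene oxygen. The other product is carbon monoxide, built from C3 and O5 alone, with a formal negative charge on C3 and a formal positive charge on O5. O2-C3 and C3-C8 break, and C3 is the atom common to both. No bond joins a new pair of atoms on the product side. O2-C1 rises to a double bond, C8-C7 rises to a double bond, and C7-C1 drops to a single bond. C3-O5 is drawn double in the reactant and triple in carbon monoxide. Reaction energies are differences between the separate, relaxed molecules of the two sides; only the level of the energy changes: the geometries are those of B3LYP-D3(BJ)/def2-SVP; the comparison is of electronic energies in the gas phase. From B3LYP-D3(BJ)/def2-SVP to B3LYP-D3(BJ)/def2-TZVP this step's reaction energy goes from 17.1 kcal/mol to 10.5 kcal/mol, a shift of -6.6 kcal/mol. In this class, with 350 steps counted, the median shift is -6.6 kcal/mol, with eight of ten between -7.7 kcal/mol and -6.1 kcal/mol; this step is among those counted and lies inside that span. For a further step in this class, its reaction energy at B3LYP-D3(BJ)/def2-SVP less 6.6 kcal/mol stands for the one at B3LYP-D3(BJ)/def2-TZVP, allowing 1.1 kcal/mol, as far as that span reaches from the median; what the margin covers is the shift's spread among the counted steps, not the error of either level. On this step 17.1 kcal/mol less 6.6 kcal/mol gives 10.5 kcal/mol, which is the value computed at B3LYP-D3(BJ)/def2-TZVP to the tenth.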